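Look at the drawing with me: `COC(=O)[CH:2]=[N+:7]=[N-:3].C1CC[C:1](=[S:8])C1>>COC(=O)[C@H:2]1[N:7]=[N:3][C:1]2(CCCC2)[S:8]1`. What sits at the reacting atoms? On the left, C2 carries an ester group and one hydrogen and is double-bonded to N7. N7 holds a positive formal charge, and N3, at the end of the chain, holds a negative one. In the other molecule, C1 is double-bonded to S8. C1 is also a member of a five-membered carbon ring, and that ring is all it carries besides S8. As drawn, from left to right, this step is a 1,3-dipolar cycloaddition of a diazo compound to a thiocarbonyl group. Which bonds have to change? Two bonds form: C2-S8 and N3-C1. C2-N7 drops to a single bond, and S8-C1 drops to a single bond too. What do you get on the right? You get a five-membered ring with C2, N7, N3, C1 and S8 as its members. C1 now belongs to two rings, and the formal charges on N7 and N3 are gone. And C2? In the product as drawn it is a stereocentre, bearing the ester group, a hydrogen, S8 and N7. A solvent model enters by single points alone, on the geometries optimised in the gas phase; every barrier here is an electronic energy at B3LYP-D3(BJ)/def2-SVP; as its zero a barrier has the separated molecules. In a conductor-like polarizable continuum model of acetonitrile this step's barrier is 9.5 kcal/mol; in the SMD (solvation model based on density) continuum model of acetonitrile it is 8.8 kcal/mol: the change of model shifts the barrier by -0.7 kcal/mol. Looking at all 48 counted steps of this class, eight of ten shifts lie from -0.9 kcal/mol to -0.1 kcal/mol, around a median of -0.6 kcal/mol; this step, itself counted, lies within that span. If a further step of this class is in question, the estimate of the barrier in the SMD model of acetonitrile is the value in the conductor-like model of acetonitrile less 0.6 kcal/mol, the margin being 0.5 kcal/mol, the farthest that the span runs from its median; the margin tells how well the one model's barrier can stand in for the other's, nothing on either model's accuracy; at 0.5 kcal/mol the margin is over half of the median's 0.6 kcal/mol: the rule says which way the barrier shifts rather than how far. On the present step 9.5 kcal/mol less 0.6 kcal/mol comes out at 8.9 kcal/mol; the barrier computed in the SMD model of acetonitrile is 8.8 kcal/mol, and that leaves 0.1 kcal/mol, inside the margin; the barrier in the conductor-like model of acetonitrile, left as it is, lies 0.7 kcal/mol from the value computed in the SMD model of acetonitrile.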